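Student: The same two molecules can join in two orientations, so how do I tell the two ring closures apart and find their barriers?

Which end of the three-atom partner bonds to which carbon of the ring double bond, and what does each choice look like at its transition state? Begin with the structures. The three-atom partner is `[CH:9]#[N+:4][CH2-:5]`: C9 is the terminal carbon that carries one hydrogen, N4 is the central nitrogen with the formal positive charge, and C5 is the methylene end with the formal negative charge. The other partner is `N#C[C:2]1=[CH:6]CCC1`, a five-membered carbon ring with one double bond, C2-C6. C2 carries the cyano group, and C6 carries a hydrogen. The two alkene carbons are different, and the two ends of the three-atom partner are different, so there are two ways to pair them.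

On path 2 the pairing is written out as `[CH:9]#[N+:4][CH2-:5].N#C[C:2]1=[CH:6]CCC1>>N#C[C@@:2]12CCC[C@@H:6]1[CH:9]=[N:4][CH2:5]2`. The new bonds are C9-C6 and C5-C2: the methylene end goes to the carbon with the cyano group. The product is `N#C[C@@]12CCC[C@@H]1C=NC2`. On path 1 the pairing is turned round, `[CH:9]#[N+:4][CH2-:5].N#C[C:2]1=[CH:6]CCC1>>N#C[C@:2]12CCC[C@H:6]1[CH2:5][N:4]=[CH:9]2`. There C9-C2 forms and C5-C6 forms, and the product is `N#C[C@@:2]12[CH:9]=[N:4][CH2:5][C@@H:6]1CCC2`. In both products a new five-membered ring with one nitrogen is fused to the carbon ring, the alkene bond C2-C6 drops to a single bond, and the triple bond N4-C9 drops to a double bond.

Three questions are open. How close have the partners come at each transition state? How is the charge spread over the two alkene carbons? How high is each barrier?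

Take the distances on path 2 to begin with. In the optimised structure, C9-C6 at the transition state of path 2, 2.28 Å, is shorter than C5-C2, 2.63 Å. Turn now to path 1, where C5-C6 at the transition state of path 1, 2.39 Å, is shorter than C9-C2, 2.48 Å. In each case the piece of information to hold on to is which alkene carbon is in the closer contact, and you can read that from the labels. As for the place of these structures along the way from reactants to product, the transition state is early in both paths.

Next come the charges, and a word on definitions is needed: charges are IAO charges and bond orders are Wiberg bond orders in the IAO basis, at B3LYP-D3(BJ)/def2-SVP. The transition state of path 2 shows C6 with a charge of -0.10 e at the transition state of path 2 and C2 with a charge of -0.11 e. The transition state of path 1 shows C2 with a charge of -0.06 e at the transition state of path 1 and C6 with a charge of -0.14 e. Those are the alkene carbons. For the ends of the three-atom partner, the two paths are about the same in the charge on C9 and the charge on C5, all at the transition state.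

Now the energies. The convention is stated once: the level is ωB97M-V/def2-TZVP//B3LYP-D3(BJ)/def2-SVP in the gas phase and the energies are given in electronic energy, unless something else is named; a barrier is counted from the separated molecules. Start with what each ring closure gives back. According to the calculation, the reaction energy in electronic energy between the separate, relaxed molecules of the two sides at ωB97M-V/def2-TZVP//B3LYP-D3(BJ)/def2-SVP in the gas phase on path 2, -75.3 kcal/mol, is lower than that on path 1, -74.2 kcal/mol. Both numbers belong to products with the same kinds of bonds, put together in two different orders.

The barriers are counted from the same pair of separated molecules, so the two paths share a common zero and can be set side by side directly. The computed result is that going from path 2 to path 1 raises the barrier in electronic energy above the separated molecules at ωB97M-V/def2-TZVP//B3LYP-D3(BJ)/def2-SVP in the gas phase by 1.6 kcal/mol, from 3.7 kcal/mol to 5.3 kcal/mol. You may also ask what the method used for the geometries itself says about the two saddle points. There, the barrier in electronic energy above the separated molecules at B3LYP-D3(BJ)/def2-SVP in the gas phase on path 2, 0.7 kcal/mol, is lower than that on path 1, 2.5 kcal/mol.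

That leaves the verdict on the fork you asked about: path 2 is favoured over path 1, of the paths computed.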